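How high is the barrier when one aromatic ring has to swing past another? Leave the figures aside for a moment and turn to the drawing. Here is the first molecule, case A: `CC(C)(C)C[c:5]1c(C(=O)c2ccc(Cl)cc2)c(N)[s:2][c:1]1-[c:4]1[cH:3]ccc[c:7]1[O:6]C`. Here is the second, case B: `CCC[CH2:12][c:14]1nc[o:13][c:8]1-[c:10]1[cH:9]cc(NC(=O)C(=O)NC(C)(C)C)c[c:15]1OC`. In each you see a benzene ring bonded directly to a five-membered ring.

In each the step is the passage of two joined aromatic rings through one plane. Every number you meet below has one origin. The coordinates and energies were obtained with OrbMol v2 (a neural network potential).

Which atoms do you read first? Read the ones flanking the moving bond, C4-C1 in case A and C8-C10 in case B. Of the four atoms beside the axis of case A, C7 bears a methoxy group, C3 bears a hydrogen, C5 bears a methylene carbon and S2 is bare. Around C8-C10 of case B, C15 bears a methoxy group, C9 bears a hydrogen, C14 bears a methylene carbon and O13 is bare. Put those side by side and you find one pattern twice. What differs there? S2 is a sulfur atom and O13 is an oxygen atom, and the ring of case B also holds a nitrogen. Now follow each methylene carbon outward: in case A it carries a tert-butyl group, and in case B it carries a propyl chain.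

These molecules differ in more than the groups next to the axis. You can see this at the far ends: case A has an amino group and a chlorobenzoyl ketone on its sulfur ring, while case B has a diamide arm on its benzene ring.

Now walk through case A with me. At the outset the twist of one ring against the other of case A is about 60°, at the top 4°, at the finish about 60°. At the top C7 of case A faces S2 and C3 faces C5. On the edge where C7 of case A faces S2, the closest contact at the top is O6···S2 at 2.56 Å. And the cost of getting there? The scale is gas-phase electronic energy, from the first minimum. On this path you climb to a saddle point 10.0 kcal/mol above the start for case A. Each barrier comes from one starting conformer only. The end of case A lies at 0.1 kcal/mol against the start, which counts as level.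

Take case B the same way. At the outset the twist about C8-C10 of case B is about 70°, at the top 1°, at the finish about 50°. In the flat form of case B C14 lines up with C9, and O13 with C15. The group joined through C12-C14 of case B turns as well. Where C14 of case B passes C9, H12···H9 closes to 2.00 Å at the top. What does this path cost? Here you meet a 3.9 kcal/mol barrier for case B. The end minus the start of case B comes to 0.8 kcal/mol, and the two count as level. The potential was fitted to ωB97M-V with def2-TZVPD.

Keep one limit in view as you read these values. Each molecule has a single computed saddle point here, and others may exist. Which of the two barriers stands taller, then? Case A has the higher barrier, 6.1 kcal/mol above that of case B.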